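What sits on the reacting atoms can be read straight off the drawing: `COC(=O)C[C:7]#[N+:3][S-:5].CO/[CH:4]=[CH:8]/C>>COC(=O)C[C:7]1=[N:3][S:5][C@@H:8](C)[C@@H:4]1OC`. The step drawn here, read from left to right, is a 1,3-dipolar cycloaddition of a nitrile sulfide to an alkene. The nitrile sulfide is a chain in which C7 is triple-bonded to N3, N3 carries the formal plus charge and is bonded to S5, and S5, at the end of the chain, carries the formal minus charge. C7 also holds a methylene carbon, and that methylene carries a methyl ester group. The alkene's double bond joins C4 and C8, and each of these carbons has one hydrogen. C4 holds a methoxy group through its oxygen, C8 holds a methyl group, and the two substituents are drawn trans across the double bond. The product is one neutral molecule, a five-membered ring of one sulfur, one nitrogen and three carbons. New on the product side are C7-C4 and S5-C8. C4-C8 drops to a single bond. C7-N3, a triple bond on the left, is a double bond in the ring. The formal charges on N3 and S5 are gone. Nothing drawn as a bond on the left is missing on the right. C4 and C8 are stereocentres in the product, each with its configuration drawn. By reaction energy is meant the difference between the separate, relaxed molecules of the two sides; both levels are run on one set of geometries, from B3LYP-D3(BJ)/def2-SVP; all energies are electronic energies in the gas phase. This step's reaction energy is -34.2 kcal/mol at B3LYP/def2-SVP and -43.2 kcal/mol at B3LYP-D3(BJ)/def2-SVP; the shift is -9.0 kcal/mol. In this class, with 792 steps counted, the median shift is -10.1 kcal/mol and eight of ten fall between -11.9 kcal/mol and -8.1 kcal/mol; among those counted, this step lies inside that span. On a further step of the class, its reaction energy at B3LYP/def2-SVP less 10.1 kcal/mol stands for the one at B3LYP-D3(BJ)/def2-SVP, with a margin of 2.0 kcal/mol, as far as that span reaches from the median; what the margin covers is the shift's spread among the counted steps, not the error of either level. Worked on this step, -34.2 kcal/mol less 10.1 kcal/mol makes -44.3 kcal/mol, where B3LYP-D3(BJ)/def2-SVP gives -43.2 kcal/mol; the difference, 1.1 kcal/mol, is inside the margin. This step's reaction energy is better taken from ωB97M-V/def2-TZVP, which on the same geometries gives -51.4 kcal/mol.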